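How high is the climb for the step below, and what do its changing bonds look like at the saddle point?

The step as drawn: `CCOC(=O)C1=C2C[N@+:3]([CH2:8][CH:2]=[CH2:5])([O-:4])CCN2C(c2nccs2)=N[C@H]1c1ccc(F)cc1Br>>Fc1cc(c(cc1)[C@H]1C(C(=O)OCC)=C2C[N:3]([O:4][CH2:5][CH:2]=[CH2:8])CCN2C(c2sccn2)=N1)Br`

As drawn, the step is a [2,3]-sigmatropic shift of an N-allyl amine oxide.

Reading the labels, for later me. In the reactant N3 carries a formal positive charge and O4 a formal negative one. N3 holds four groups: O4, C8 of the allyl group, and two ring methylene carbons. The allyl chain runs from C8 through C2 to C5, with the double bond between C2 and C5. In the product both formal charges are gone, O4 sits on N3 and on C5, and the double bond lies between C2 and C8. Two sigma bonds change: C5-O4 forms and C8-N3 breaks. In the same step, C2-C8 turns into a double bond and C5-C2 turns into a single bond.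

Neighbours next. C8, C2 and C5 carry only hydrogen beyond the chain itself. The core is two fused six-membered rings, and it holds the ester group, the thiazole ring and the bromofluorophenyl ring.

How long are the two sigma bonds at the transition state? For scale, the computation shows C8-N3 measuring 1.51 Å at the path's reactant end and C5-O4 measuring 1.43 Å at the path's end. The saddle point shows lengths of 1.90 Å for C5-O4 and 1.95 Å for C8-N3 at the saddle point.

The Wiberg bond orders were computed with GFN2-xTB. How much bond do those two contacts carry? The optimised structure has C5-O4 with a bond order of 0.47 at the saddle point and C8-N3 with a bond order of 0.37. And the allyl chain between them? Its two carbon-carbon links come out as C2-C8 with a bond order of 1.48 and C5-C2 with a bond order of 1.40.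

Now the energy. Energies are gas-phase electronic energy, measured from the starting minimum, unless said otherwise. The neural network potential OrbMol v2 gave both geometries and energies.

How high is the climb, then? The computation shows a 22.4 kcal/mol barrier. And the balance of the whole step? It comes out with a -12.1 kcal/mol reaction energy between the two end minima. One starting conformer underlies the barrier. The potential aims to copy ωB97M-V in def2-TZVPD. The energy of the saddle point was lowered by three tenths of a kcal/mol, to agree with DFT on similar steps.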